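How high is the barrier to turning the amide in this molecule, and what does the ring on nitrogen do on the way over?

Look at the drawing first: `CC(C)C[C@@H:2](C(=O)NO)[C:1](=[O:3])[N:4]1[CH2:5]c2ccccc2C[CH2:6]1`.

Geometries and energies were computed with OrbMol v2, a neural network potential.

Begin at the carbonyl. C1 carries O3 and is bonded to C2 on one side and N4 on the other. C2 is a stereocentre bearing an isobutyl chain and a hydroxamic acid arm, and together with O3 it stays with the carbonyl carbon throughout the motion. N4 belongs to a tetrahydroisoquinoline, a saturated ring fused to a benzene ring. The ring atoms bonded to nitrogen are both methylene groups, yet they are different: C5 is bonded directly to the benzene ring, whereas C6 reaches it through a further methylene.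

What happens here is a rotation about the carbon-nitrogen bond of a tertiary amide.

The whole ring system swings about C1-N4 as one unit, and the carbonyl end watches it go by.

The drawing leaves several things open. Which ring carbon faces O3 at each end of the turn? Where do C5 and C6 sit halfway round? Does C1-N4 stretch on the way up? Do the carbonyl and the bond to C2 respond? Does N4 stay flat, or does it fold at the top?

Take the ring carbons first. C5 and C6 trade places: C5 is on the side of O3 at the start, C6 at the end. The torsion O3-C1-N4-C6 is about 175° at the start, 73° at the saddle point and about 0° at the end. The torsion angle O3-C1-N4-C5 reads -56° at the saddle point, against about -5° at the start and about 175° at the end. At the saddle point C5 and C6 straddle the carbonyl plane and lean toward O3.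

Now the bonds around the carbonyl carbon. At the start C1-N4 is 1.35 Å, at the saddle point 1.43 Å, at the end 1.35 Å. At the start C1-O3 is 1.23 Å, at the saddle point 1.21 Å, at the end 1.23 Å. At the saddle point C1-C2 comes to 1.51 Å; it is 1.52 Å at the start and 1.52 Å at the end.

That leaves the question of the fold. The angle sum at N4 moves from 360° through about 335° at the saddle point to 360°.

With the shape read, we can turn to the energies.

Gas-phase electronic energy is meant, and barriers count from the first minimum, unless said otherwise.

The turn costs a 20.4 kcal/mol barrier in electronic energy.

Only one starting conformer was followed.

The companion figure is 19.9 kcal/mol as the free energy of activation at 298 K (low modes after Grimme). End minus start is 0.4 kcal/mol in electronic energy, too little to call one the lower. In free energy at 298 K the end lies at -0.3 kcal/mol against the start.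

The potential's training target was ωB97M-V/def2-TZVPD, which it reproduces approximately.

One route over the top is what this note covers.

A second saddle point, with the pyramid at nitrogen inverted, was not sought.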